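As drawn, `[CH4:1]` offers only its four carbon-hydrogen bonds. Its partner `C=[C:4]=[N+:5]=[C-:9]C` is a chain of cumulated double bonds: C4 bears a terminal methylene group on one side and N5 on the other, N5 carries the positive formal charge, and C9, with the negative formal charge, holds a methyl group.

What has to happen to reach `C=[C:4](/[N:5]=[CH:9]/C)[CH3:1]`? The C1-H1 bond breaks. The C1-C4 bond forms, which places a methyl group on C4, and the C9-H1 bond forms, which gives C9 its hydrogen. N5 stays between the two receiving carbons, and both formal charges are gone in the product. The methylene group on C4 and the methyl group on C9 are untouched.

Where do the structures along this step come from? The saddle point and the minima on both sides of it were optimised at B3LYP-D3(BJ)/def2-SVP in the gas phase; every other level is applied as a single point to those same structures.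

How are the energies counted? Throughout, energies are given in electronic energy at B3LYP-D3(BJ)/def2-SVP in the gas phase, unless something else is named, and a barrier is counted from the separated molecules.

How high is the barrier at the level of the geometries? The saddle point stands for a 27.6 kcal/mol barrier in electronic energy above the separated molecules at B3LYP-D3(BJ)/def2-SVP in the gas phase.

What is found for the same step when the dispersion term is left out? The answer is a 31.6 kcal/mol barrier in electronic energy above the separated molecules at B3LYP/def2-SVP//B3LYP-D3(BJ)/def2-SVP in the gas phase.

What do the two remaining levels say? One of them yields a 31.0 kcal/mol barrier in electronic energy above the separated molecules at M06-2X/def2-TZVP//B3LYP-D3(BJ)/def2-SVP in the gas phase. The other yields a 29.2 kcal/mol barrier in electronic energy above the separated molecules at ωB97M-V/def2-TZVP//B3LYP-D3(BJ)/def2-SVP in the gas phase.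

What is the part of the dispersion term by itself? Here, at B3LYP-D3(BJ)/def2-SVP, in electronic energy, the D3(BJ) dispersion term lowers the barrier, counted from the separated molecules, by 4.0 kcal/mol.

How do the two remaining levels stand against the level of the geometries? For the one, going from B3LYP-D3(BJ)/def2-SVP to M06-2X/def2-TZVP//B3LYP-D3(BJ)/def2-SVP, in electronic energy in the gas phase, raises the barrier, counted from the separated molecules, by 3.4 kcal/mol. For the other, going from B3LYP-D3(BJ)/def2-SVP to ωB97M-V/def2-TZVP//B3LYP-D3(BJ)/def2-SVP, in electronic energy in the gas phase, raises the barrier, counted from the separated molecules, by 1.6 kcal/mol.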